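On seeing `C1CO[B:5]([CH:4]2CC2)O1.C1CC1[C:3](=[O:2])[OH:1]>>C1CO[B:5]([O:2][C:3](C2CC2)=[O:1])O1.C1C[CH2:4]1`, the forecaster thought that one pair of bonds would be traded for another in a single concerted step. As drawn, from left to right, this step is a protonolysis of a carbon-boron bond by a carboxylic acid through a six-membered ring. Partner A is `C1CO[B:5]([CH:4]2CC2)O1`, which bears C4 and B5, and partner B is `[O:2]=[C:3]([OH:1])C1CC1`, which bears O1, O2, C3 and H1. In partner A, boron sits in a five-membered ring with two oxygens, and its third bond goes to C4 of a three-membered ring. In partner B, C3 bears the carbonyl oxygen O2 and the oxygen O1 that carries H1. Two bonds form, B5-O2 and C4-H1, and two break, B5-C4 and H1-O1. C3-O2 drops to a single bond and O1-C3 rises to a double bond.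

The forecaster reasoned that the six atoms B5, C4, H1, O1, C3 and O2 would close a ring at the transition state, and it judged that ring comfortable because the acid would already hold its proton and its lone-pair oxygen at opposite ends of the carboxyl group. The forecaster argued that the two ring oxygens would feed electron density into the empty boron orbital, and it concluded that boron would be a weaker acceptor. The forecaster reasoned that high s-character at the cyclopropyl carbon would make B5-C4 short and strong, and it thought that the same feature would let C4 carry developing negative charge more easily than an ordinary alkyl carbon. The three-membered ring should otherwise be a bystander. The forecaster concluded that a strong carbon-boron bond, a weak acid and a deactivated boron would set the barrier, and it expected that barrier to stay under the one for a plain alkyl group on boron. At the transition state, B5-C4 should be stretched well beyond its normal length. B5-O2 should form alongside, and C4-H1 should still be long. H1 should still be partly held by O1. The forecaster reasoned that bond breaking and bond making would have reached matching stages, and it judged that the transition state would be central.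

The saddle point of the calculation has a single imaginary frequency of 434i cm-1. Of the stretching of the four forming and breaking bonds in the imaginary mode, H1-O1 makes up 59%, and of the stretching of the four forming and breaking bonds in the imaginary mode, C4-H1 makes up 32%. The setting, unless another is named: electronic energy, ωB97M-V/def2-TZVP//B3LYP-D3(BJ)/def2-SVP, the gas phase, with a barrier measured from the complex of the two partners. The gap from the HOMO of partner A to the LUMO of partner B at B3LYP-D3(BJ)/def2-SVP, 7.7 eV, is smaller than the gap from the HOMO of partner B to the LUMO of partner A at B3LYP-D3(BJ)/def2-SVP, 8.8 eV. The saddle-point geometry costs 45.9 kcal/mol of electronic energy to distort partner A into its transition-state shape at B3LYP-D3(BJ)/def2-SVP in the gas phase. It also costs 53.9 kcal/mol of electronic energy to distort partner B into its transition-state shape at B3LYP-D3(BJ)/def2-SVP in the gas phase. Against these stands an electronic interaction energy of -85.6 kcal/mol between the two distorted partners at the transition state at B3LYP-D3(BJ)/def2-SVP in the gas phase. The calculation gives a barrier of 14.1 kcal/mol above the separated molecules, in electronic energy at B3LYP-D3(BJ)/def2-SVP in the gas phase. Next comes a barrier of 26.8 kcal/mol above the complex of the two partners, in electronic energy at ωB97M-V/def2-TZVP//B3LYP-D3(BJ)/def2-SVP in the gas phase. The blind forecast of 30.0 kcal/mol for the barrier in electronic energy above the complex of the two partners at ωB97M-V/def2-TZVP//B3LYP-D3(BJ)/def2-SVP in the gas phase turned out 3.2 kcal/mol too high. The step as a whole comes with a -11.5 kcal/mol reaction energy between the minima at the two ends of the path, in electronic energy at ωB97M-V/def2-TZVP//B3LYP-D3(BJ)/def2-SVP in the gas phase.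

Now the geometry. The path starts with B5-C4 measuring 1.55 Å at the reactant end of the path and reaches B5-C4 measuring 1.75 Å at the transition state. The forecast of 2.05 Å for B5-C4 turned out 0.30 Å too long. On the side of the new carbon-hydrogen bond stands C4-H1 measuring 1.09 Å at the product end of the path, set against C4-H1 measuring 1.24 Å at the transition state. The forecast of 1.45 Å for C4-H1 turned out 0.21 Å too long. The optimised structure also has B5-O2 measuring 1.53 Å and H1-O1 measuring 1.42 Å.

How far has each bond come? By bond order is meant the Wiberg bond order in the IAO basis, by charge the IAO charge, at B3LYP-D3(BJ)/def2-SVP. Along the path the bonds change in one stage, and along the path H1-O1 and C4-H1 change together. Partner B has given up 0.07 e of charge at the transition state, and partner A has taken up 0.07 e of charge at the transition state. B5-O2 has made 73% of its change in bond order at the transition state, and C4-H1 has made 50% of its change in bond order. In the same structure, B5-C4 has made 37% of its change in bond order, and H1-O1 has made 66% of its change in bond order. On average the four forming and breaking bonds stand at 57% of their change in bond order. The blind forecast that the transition state would be central holds: the saddle point is central.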